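`C[S@@:6](=[O:4])[CH2:3][CH2:1]c1c(F)c(F)c(F)c(F)c1F>>C[S:6][OH:4].Fc1c(F)c(F)c([CH:1]=[CH2:3])c(F)c1F`

`C[S@@:6](=[O:4])[CH2:3][CH2:1]C=O>>C[S:6][OH:4].O=C[CH:1]=[CH2:3]`

The pair shown is made of two reactions of a single class: each time, from left to right as drawn, a sulfoxide syn elimination.

One change between the structures: the pentafluorophenyl member has a pentafluorophenyl group on C1, and the formyl member has a formyl group there.

Left-hand side, in both members: one molecule, a sulfoxide. S6 bears a methyl group, O4 and C3. C3 is a methylene carbon bonded to C1, and C1 bears H1, a second hydrogen and the varied group.

Right-hand side, in both members: two separate molecules. One of them is identical for both members: a methyl group on S6, S6 bonded to O4, O4 bonded to the former H1. The other is an alkene made of C1 and C3, with the varied group on C1.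

New on the right: H1-O4 forms, and C1-C3 rises to a double bond. Gone from the left: H1-C1 and C3-S6 break, and S6-O4 drops from a double to a single bond.

Where the varied group stands: directly on C1, an atom whose bonds change, on both sides. On the left, that carbon holds H1; on the right, it is one end of the new double bond. The attachment atom is a ring carbon in the pentafluorophenyl member and the carbonyl carbon in the formyl member. The five ring fluorines and the formyl oxygen stand beyond it, away from the bonds that change.

A difference of 1.0 kcal/mol or less is too close to call; above that, the lower reaction energy is the more negative or less positive one; the same structures, those optimised in the gas phase, are used in both media; the reaction energies compared are electronic ones, from the single level B3LYP-D3(BJ)/def2-SVP; a reaction energy is, for both members, the difference between the separate, relaxed molecules of the two sides, left-hand side subtracted from right-hand side.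

Taken in the gas phase, the reaction energy is 11.3 kcal/mol in the pentafluorophenyl member's case and 11.4 kcal/mol in the formyl member's; with a difference of 0.1 kcal/mol no lower member is named.

In a conductor-like polarizable continuum model of acetonitrile, 12.8 kcal/mol is computed as the reaction energy of the pentafluorophenyl member, 10.9 kcal/mol as that of the formyl member, so that the formyl member lies 1.9 kcal/mol lower.

The formyl member's reaction energy less the pentafluorophenyl member's equals the energy of an exchange on paper, in which the formyl member's reaction runs forwards and the pentafluorophenyl member's backwards.

As the medium changes, the pentafluorophenyl member's reaction energy shifts by +1.5 kcal/mol, the formyl member's by -0.5 kcal/mol; the difference was +0.1 kcal/mol and becomes -1.9 kcal/mol: a change of 2.0 kcal/mol.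

From 76 reactions of this class 80 pairs were formed and counted: a reaction energy shifts by 0.8 kcal/mol in the median, a difference by 0.9 kcal/mol (sizes only); eight in ten differences change by 1.9 kcal/mol at most; ranking is possible in the gas phase for 46 pairs: in the conductor-like model of acetonitrile the ranking comes out the same in 37, opposite in none, too close to call in 9; this pair is one of the pairs counted for the class.

On a further pair from this class, the difference in the gas phase serves as the estimate in the conductor-like model of acetonitrile, to within 1.9 kcal/mol eight times out of ten; of the 46 ranked pairs the ranking survives in 37; in this class one reaction energy alone shifts no more than a difference changes: 0.8 kcal/mol against 0.9 kcal/mol in the median; the 1.9 kcal/mol reflects how the differences scatter, not how accurate the continuum model is.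

This pair's own difference changes by 2.0 kcal/mol between the two settings, outside the rule's 1.9 kcal/mol; the call is too close in the gas phase; in the conductor-like model of acetonitrile the lower reaction energy belongs to the formyl member.

How often such an estimate holds was counted on some computed cases of the class; for further cases it may hold less often.

B3LYP-D3(BJ)/def2-SVP puts the gas-phase reaction energies too low: on the same geometries ωB97M-V/def2-TZVP gives +18.7 kcal/mol for the pentafluorophenyl member and +17.4 kcal/mol for the formyl member. By those values the formyl member has the lower reaction energy.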